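`C[O:7][C@@H:2](N)/[N:3]=[CH:1]\C`

On the left-hand structure, C2 carries three groups that matter to me: the methoxy oxygen O7, an amino group and the imine nitrogen N3. N3 is double-bonded to C1, and C1 carries a methyl group. Each of C1 and C2 also has one hydrogen. The reaction as drawn is `C[O:7][C@@H:2](N)/[N:3]=[CH:1]\C>>C[O:7][C@H:1](C)/[N:3]=[CH:2]\N`.

Reading across the arrow, C1-O7 forms and C2-O7 breaks. C1-N3 drops to a single bond and C2-N3 rises to a double bond. The methoxy group has moved from C2 to C1 across N3. The amino group stays on C2 and the methyl group stays on C1. At the transition state C1, N3, C2 and O7 form a ring of four atoms.

What would a chemist guess from the drawing alone? The forecaster reasoned that the lone pair of the amino group would push into C2 as C2-O7 stretched. The forecaster expected O7 to leave C2 ahead of its attachment to C1. C1-O7 would be made only once positive charge had spread onto C1 through N3. The forecaster pictured a loosening stage and then a bond-forming stage. The forecaster argued that a shift through four centres would have to pay for separated charge. The forecaster judged that the two ends would lie close in energy, and it concluded that the transition state should sit near the middle of the path.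

Now to the path. What follows is electronic energy at B3LYP-D3(BJ)/def2-SVP in the gas phase wherever nothing else is named, with each barrier counted from the minimum at the reactant end of the path. Bond orders are Wiberg bond orders in the IAO basis.

Watch C1-O7 and C2-O7 as the path runs. At 23% of the stretch of the path in which the bonds change the electronic energy at B3LYP-D3(BJ)/def2-SVP in the gas phase is 33.2 kcal/mol above the minimum at the reactant end of the path, with C1-O7 at 2.44 Å (bond order 0.03), C2-O7 at 1.85 Å (0.62).

Do the two bonds at O7 change together or one after the other? C2-O7 reaches half of its change at 43% of the stretch of the path in which the bonds change, and C1-O7 reaches half of its change at 68% of that stretch. The sequence: the blind forecast that C2-O7 would change before C1-O7 along the path has the numbers leaning in its favour: they put C2-O7 ahead, though not by enough on every measure for a firm call. As for the shape of the path, the forecast that the path would run in two stages does not hold: along the path the bonds change in one stage.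

Where does the transition state lie? The transition state comes at 59% of the stretch of the path in which the bonds change. The blind forecast that the transition state would be central holds: judged by how far the bond changes have come, the transition state is central.

Now its height. The calculation gives a barrier of 51.4 kcal/mol in electronic energy above the minimum at the reactant end of the path at B3LYP-D3(BJ)/def2-SVP in the gas phase. Beside it stands a barrier of 56.3 kcal/mol in electronic energy above the minimum at the reactant end of the path at ωB97M-V/def2-TZVP//B3LYP-D3(BJ)/def2-SVP in the gas phase. The blind forecast of 37.0 kcal/mol for the barrier in electronic energy above the minimum at the reactant end of the path at B3LYP-D3(BJ)/def2-SVP in the gas phase lies 14.4 kcal/mol under the calculated value.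

At the saddle point the bonds to check are again C1-O7 and C2-O7. At 59% of the stretch of the path in which the bonds change the electronic energy at B3LYP-D3(BJ)/def2-SVP in the gas phase is 51.4 kcal/mol above the minimum at the reactant end of the path, with C1-O7 at 2.08 Å (bond order 0.32), C2-O7 at 2.19 Å (0.28).

At 59% of that stretch the path is not yet at its end: the energy there lies 65.2 kcal/mol above the minimum at the product end of the path. The step comes out with a -13.8 kcal/mol reaction energy in electronic energy between the minima at the two ends of the path at B3LYP-D3(BJ)/def2-SVP in the gas phase. At this level the two ends lie further apart in energy than the forecaster guessed.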